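On seeing `N[C:2]1=NC[CH:5]1/[CH:4]=[N:9]/O>>N[C:2]1=NC[CH:5]=[CH:4][N:9]1O`, one would think at once of a ring expansion. In the reactant, C2, the ring nitrogen, a methylene carbon and C5 form a four-membered ring. C2 carries the amino group and a double bond to that ring nitrogen. C5 carries a side arm in which C4 is double-bonded to N9, and N9 bears a hydroxyl group. In the same step N9-C2 forms and C2-C5 breaks, while C4-C5 rises to a double bond and N9-C4 drops to a single bond, so the product has a six-membered ring.

The forecaster pictured the step as a shift of C2 from C5 to N9 across the side arm. It judged a purely pericyclic shift to be very unfavourable and expected a strongly polarised step. As C2-C5 stretched, the C2 end should take up positive charge with help from its two nitrogens, and the C5 end should take up negative charge spread over C5, C4 and N9. That spread would put nucleophilic charge on N9, the atom that must bond to C2, so the two bond changes should be coupled. The forecaster thought that the full carbon-carbon sigma bond and the absence of surroundings to support separated charge would set the height of the barrier. C2-C5 was expected to be strongly stretched yet still partly bonded at the transition state. N9-C2 was expected to stay long, since C2 must swing across from C5 to N9 and the opening ring should keep N9 at a distance. The forecaster concluded that both bond changes would be partial and that the transition state would be central.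

The calculation starts from C2-C5 at 1.51 Å at the reactant end of the path. The optimised saddle point has C2-C5 at 2.21 Å at the transition state. The forecast of 2.15 Å for C2-C5 is 0.06 Å shorter than the calculated value and counts as a hit. The new contact in that structure is N9-C2 at 2.10 Å. Concerning this contact, the forecast of 2.25 Å for N9-C2 is 0.15 Å longer than the calculated value and counts as a hit. The closed ring then has N9-C2 at 1.42 Å at the product end of the path.

For the electronic picture, bond orders are Wiberg bond orders in the IAO basis and charges are IAO charges, at B3LYP-D3(BJ)/def2-SVP. The saddle point carries N9-C2 with a bond order of 0.32 at the transition state and C2-C5 with a bond order of 0.36. The side arm contributes C4-C5 with a bond order of 1.34 and N9-C4 with a bond order of 1.56. N9-C2 has covered 32% of the way to its product bond order, and C2-C5 has covered 64% of the way to its product bond order. C2-C5 is further along than N9-C2 at the transition state. On average the two forming and breaking bonds stand at 48% of their change in bond order at the transition state. As for the look of the saddle point, the blind forecast that the transition state would be central holds: this is a central transition state. The path runs in one stage.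

The charges come next. C2 carries 0.26 e on C2 at the reactant end of the path and 0.29 e on C2 at the transition state. C5 carries -0.16 e on C5 at the reactant end of the path and -0.30 e on C5 at the transition state. N9 carries -0.13 e on N9 at the reactant end of the path and -0.13 e on N9 at the transition state.

The energies remain, and barriers are counted from the minimum at the reactant end of the path; unless something else is named they are given in electronic energy, in the gas phase, at ωB97M-V/def2-TZVP//B3LYP-D3(BJ)/def2-SVP. The ring expansion comes with a reaction energy in electronic energy between the minima at the two ends of the path at ωB97M-V/def2-TZVP//B3LYP-D3(BJ)/def2-SVP in the gas phase that comes to -14.3 kcal/mol. The calculation gives a 66.4 kcal/mol barrier in electronic energy above the minimum at the reactant end of the path at ωB97M-V/def2-TZVP//B3LYP-D3(BJ)/def2-SVP in the gas phase. The blind forecast of 32.0 kcal/mol for the barrier in electronic energy above the minimum at the reactant end of the path at ωB97M-V/def2-TZVP//B3LYP-D3(BJ)/def2-SVP in the gas phase lies 34.4 kcal/mol under the calculated value.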